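`C[N+:2]([CH-:7][C:1](F)=[CH2:3])=[CH2:9]>>C[N:2]1[CH:7]=[C:1](F)[CH2:3][CH2:9]1`

`C[N+:2]([CH-:7][C:1](Cl)=[CH2:3])=[CH2:9]>>C[N:2]1[CH:7]=[C:1](Cl)[CH2:3][CH2:9]1`

Taken from left to right as drawn, the one reaction is a 1,5-electrocyclisation of a C-vinyl azomethine ylide and so is the other.

The single change between the two structures is the halogen: fluorine in the fluoro member, chlorine in the chloro member. The left-hand side of each reaction is an open chain in which C1 has a double bond to C3 and a single bond to C7, C7 is bonded to N2, and N2 has a double bond to C9. N2 bears a formal positive charge and C7 a formal negative charge. The right-hand side of each reaction is a neutral molecule with a five-membered ring. In both members, the new bond is C9-C3, which closes the ring. C1-C3 drops to a single bond, N2-C9 drops to a single bond, and C7-C1 rises to a double bond. On both sides of each reaction the halogen sits on C1, an atom whose bonds change and the neighbour of C3, one end of the new bond.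

The four reaction energies are computed at B3LYP-D3(BJ)/def2-SVP for the gas phase; lower means more negative or less positive, and a lower member is named only where the two differ by more than 1.0 kcal/mol; the structures of reactants and products were optimised once, at B3LYP-D3(BJ)/def2-SVP, and their harmonic frequencies come from that level too; either member's reaction energy is a difference between the reactant and the product, each at its lowest located minimum: right-hand side less left-hand side; the conditions behind a free energy are an ideal gas at 1 atm for each molecule, and 298.15 K.

For the reaction energy in electronic energy the calculation returns -31.9 kcal/mol for the fluoro member and -36.3 kcal/mol for the chloro member, so that the chloro member lies 4.4 kcal/mol lower.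

In free energy the fluoro member shows a reaction energy of -28.6 kcal/mol, the chloro member one of -33.2 kcal/mol, so that the chloro member lies 4.6 kcal/mol lower.

Subtracting the fluoro member's reaction energy from the chloro member's gives the energy of a formal exchange: the chloro member's reaction forwards, the fluoro member's backwards.

As the kind of energy changes, the fluoro member's reaction energy shifts by +3.3 kcal/mol, the chloro member's by +3.1 kcal/mol: the difference goes from -4.4 kcal/mol to -4.6 kcal/mol, a change of 0.2 kcal/mol.

For 122 pairs from 78 reactions of the class, the median sizes are 2.7 kcal/mol for the shift of a reaction energy and 0.3 kcal/mol for the change of a difference; in eight pairs out of ten the change stays at 0.9 kcal/mol or less; ranking is possible in electronic energy for 107 pairs: in free energy the ranking comes out the same in 100, opposite in none, too close to call in 7; that count includes this pair.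

For a pair of the class that was not counted, estimate the difference in free energy by the one in electronic energy; eight times out of ten the two lie within 0.9 kcal/mol; the lower member stays the lower in 100 of 107 pairs that can be ranked; for a single reaction energy the median shift is 2.7 kcal/mol, two times the difference's 0.3 kcal/mol or more; the counts compare one setting with the other and give no verdict on the harmonic treatment.

In this pair the difference changes by 0.2 kcal/mol, within the rule's 0.9 kcal/mol; and the chloro member keeps the lower reaction energy from electronic energy to free energy.

How often such an estimate holds was counted on some computed cases of the class; for further cases it may hold less often.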